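`C=[C:3](N)[C:1](=O)[NH:8]C(C)O`

Question: what does exchanging the group on N8 do to the barrier and to the transition state of this amide fragmentation?

The 1-hydroxyethyl member is `C=[C:3](N)[C:1](=O)[NH:8]C(C)O>>CC(O)[N:8]=[C:1]=O.C=[CH:3]N`. In the reactant, C1 is a carbonyl carbon bonded to C3 and to N8, and N8 carries H8. C3 bears an amino group and a terminal methylene group. Between reactant and products, C3-H8 forms, N8-H8 breaks and C1-C3 breaks. The reacting atoms H8, N8, C1 and C3 make a ring of four atoms at the saddle point. The diamino(hydroxy)methyl member is `C=[C:3](N)[C:1](=O)[NH:8]C(N)(N)O>>NC(N)(O)[N:8]=[C:1]=O.C=[CH:3]N`. The one change sits on N8, an atom that gives up its bond to hydrogen. The carbon attached to N8 bears a methyl group, a hydrogen and a hydroxyl group in the one reactant. In the other reactant it bears two amino groups and a hydroxyl group.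

The forecaster reasoned that N8 needs electron density to build its double bond to C1. It reasoned that three heteroatoms on the neighbouring carbon should pull harder on N8 than a single oxygen. The forecaster thought that this pull would make the hydrogen on N8 more acidic, but that it would also drain the nitrogen. The forecaster assumed that the extra donor groups could hold on to the carbonyl oxygen and stabilise the reactant. It expected the drain and the reactant stabilisation to outweigh the gain in acidity.

For the energies, the level is B3LYP-D3/TZVP in the gas phase and the energies are given in electronic energy, unless something else is named; a barrier is counted from the reactant as the data set optimised it on its own. The energies are the RGD1 data set's own, at B3LYP-D3/TZVP; the set assigned each saddle point to its reaction with a trained classifier and reports no path followed from any of them at a DFT level; bond orders and charges are ours, at B3LYP-D3(BJ)/def2-SVP on the data set's geometries. The calculation finds that the barrier in electronic energy at B3LYP-D3/TZVP in the gas phase (above the reactant as the data set optimised it on its own) of the 1-hydroxyethyl member and that of the diamino(hydroxy)methyl member lie 0.9 kcal/mol apart, which counts as about the same. On the two barriers: the blind forecast that the 1-hydroxyethyl member would have the lower barrier does not hold: the barrier in electronic energy at B3LYP-D3/TZVP in the gas phase (above the reactant as the data set optimised it on its own) for the diamino(hydroxy)methyl member, 80.5 kcal/mol, and that for the 1-hydroxyethyl member, 81.5 kcal/mol, are about the same.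

Now the two saddle points. In what follows, by bond order is meant the Wiberg bond order in the IAO basis, by charge the IAO charge, at B3LYP-D3(BJ)/def2-SVP on the data set's geometries. The group stands on N8. The bond to ask about next is N8-H8. For the one member the calculation finds that at the transition state of the 1-hydroxyethyl member, N8-H8 is further along than C3-H8, and that N8-H8 is further along than C1-C3 at the transition state of the 1-hydroxyethyl member. For the other member, at the transition state of the diamino(hydroxy)methyl member, N8-H8 is further along than C1-C3. On the position of each saddle point between the two sides: the transition state is central in both members. Setting shares and charges side by side, the calculation finds that the two members are about the same in the share of its change in bond order that C3-H8 has made, the share of its change in bond order that N8-H8 has made, the share of its change in bond order that C1-C3 has made, the charge on H8, the charge on N8, the charge on C1 and the charge on C3, all at the transition state. There remains the energy of the product side. The calculation gives a reaction energy of 24.0 kcal/mol in electronic energy at B3LYP-D3/TZVP in the gas phase (between the molecules of the two sides, each as the data set optimised it on its own) for the 1-hydroxyethyl member. It gives a reaction energy of 20.4 kcal/mol in electronic energy at B3LYP-D3/TZVP in the gas phase (between the molecules of the two sides, each as the data set optimised it on its own) for the diamino(hydroxy)methyl member. Set side by side, the reaction energy in electronic energy at B3LYP-D3/TZVP in the gas phase (between the molecules of the two sides, each as the data set optimised it on its own) for the diamino(hydroxy)methyl member, 20.4 kcal/mol, is lower than that for the 1-hydroxyethyl member, 24.0 kcal/mol.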